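`c1(ccc(c(F)c1)Oc1ccc(cc1)-c1nn(c(c1C(=O)N)N)[C@H]1CN(C(=O)[C:5](C)=[CH2:7])CCC1)F.F[C:6](F)F`

The bonds at issue are C7-C6 and C7-C5, in this reaction: `c1(ccc(c(F)c1)Oc1ccc(cc1)-c1nn(c(c1C(=O)N)N)[C@H]1CN(C(=O)[C:5](C)=[CH2:7])CCC1)F.F[C:6](F)F>>Nc1c(C(=O)N)c(-c2ccc(Oc3c(cc(cc3)F)F)cc2)nn1[C@@H]1CCCN(C1)C([C:5](C)[CH2:7][C:6](F)(F)F)=O`

C7-C6 is the new bond, between the methylene carbon C7 of the substrate and C6 of the trifluoromethyl radical. C7-C5 becomes single. As drawn, nothing breaks.

The step is an attack of a carbon radical on the methylene end of an alkene that bears a carbonyl group.

Which groups sit on the reacting atoms? C7 carries two hydrogens and C6 three fluorines. C5 carries a methyl group and the carbonyl group. That carbonyl group belongs to an amide whose nitrogen lies in a six-membered ring, and the ring bears a pyrazole with amino, carboxamide and aryl substituents. In the product the radical centre is C5.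

How long is C7-C6 at the saddle, and does C7-C5 there look like the double bond of the substrate or the single bond of the product? The calculation gives C7-C6 of length 2.45 Å in the transition state, alongside C7-C5 measuring 1.34 Å at the saddle point.

What are the two outer pictures for comparison? The double bond of the reactant side shows C7-C5 of length 1.33 Å in the path's first minimum, and the product side shows a C7-C5 distance of 1.50 Å at the end of the path. The new bond comes out with a C7-C6 separation of 1.51 Å at the path's end.

What is the barrier, and where does the step finish in energy? For these questions, barriers count from the complex of the two partners, in gas-phase electronic energy. Geometries and energies were obtained with a neural network potential, OrbMol v2. This step has a 1.7 kcal/mol barrier. For the whole step the calculation finds a reaction energy that comes to -41.8 kcal/mol from the first minimum to the last. The start is one located arrangement of the partners, in one conformer, which need not be the lowest. The potential was fitted to ωB97M-V with def2-TZVPD.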